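The reactant `c1c[cH:8][nH:2]c1` is a five-membered ring of four carbons and one nitrogen. N2 carries one hydrogen of its own, and C8, the ring carbon joined directly to N2, carries H8. On its other side C8 is joined to a further ring carbon, and no substituent other than hydrogen sits anywhere on the ring.

What must happen can be read from the product `C1=C[NH2+:2][C-:8]=C1`. N2 now holds two hydrogens and a positive formal charge, while C8 holds none and a negative formal charge. N2-H8 forms and C8-H8 breaks. H8 moves between two neighbouring atoms, so the reacting atoms N2, C8 and H8 make a ring of three at the transition state.

What would one expect from these structures alone? The forecaster reasoned that the charge-separated product should lie high above the ring it comes from. It reasoned that the lone pair on N2 would have to be withdrawn from the ring's pi system to accept H8, and that the negative centre at C8 would get only weak support from the positive nitrogen beside it. The forecaster expected the bridged position of H8 to add a further cost, so the barrier was expected to exceed the cost of the product. The forecaster thought that C8-H8 would loosen early and that N2-H8 would form only near the end. It reasoned that the transition state should therefore be late. With no intermediate in sight, the path was expected to run in one stage through one transition state.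

Two conventions come before the path is followed. On energies, barriers are counted from the minimum at the reactant end of the path; unless something else is named they are given in electronic energy, in the gas phase, at B3LYP-D3(BJ)/def2-SVP. On bonding, bond orders are Wiberg bond orders in the IAO basis.

Where does H8 stand on the way up, between its two partners? The calculation gives a point where at 46% of the stretch of the path in which the bonds change the electronic energy at B3LYP-D3(BJ)/def2-SVP in the gas phase is 90.0 kcal/mol above the minimum at the reactant end of the path, with N2-H8 at 1.26 Å (bond order 0.37), C8-H8 at 1.33 Å (0.50).

How high is the top? The calculation gives a 92.3 kcal/mol barrier in electronic energy above the minimum at the reactant end of the path at B3LYP-D3(BJ)/def2-SVP in the gas phase, and beside it an 89.1 kcal/mol barrier in electronic energy above the minimum at the reactant end of the path at ωB97M-V/def2-TZVP//B3LYP-D3(BJ)/def2-SVP in the gas phase. On the height, the blind forecast of 75.0 kcal/mol for the barrier in electronic energy above the minimum at the reactant end of the path at B3LYP-D3(BJ)/def2-SVP in the gas phase came out 17.3 kcal/mol too low.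

Where does the top lie among the bond changes? By the calculation, the transition state comes at 59% of the stretch of the path in which the bonds change. On its position, the blind forecast that the transition state would be late holds: judged by how far the bond changes have come, the transition state is late.

What does the bridge look like beyond the top, on the product side? There the thing to look at is again the pair of distances from H8, and at 78% of the stretch of the path in which the bonds change the electronic energy at B3LYP-D3(BJ)/def2-SVP in the gas phase is 89.3 kcal/mol above the minimum at the reactant end of the path, with N2-H8 at 1.07 Å (bond order 0.72), C8-H8 at 1.62 Å (0.14).

Do the two bonds to H8 change one by one? By the calculation, C8-H8 reaches half of its change at 48% of the stretch of the path in which the bonds change, and N2-H8 reaches half of its change at 51% of that stretch. On the sequence, the blind forecast that C8-H8 would change before N2-H8 along the path stays open: the calculation does not settle it.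

Is there any stop along the way? On the form of the path, the forecast that the path would run in one stage holds: the path has a single stage.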